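Start with the groups on the reacting atoms, as drawn in `C/[C:6]([CH:7]=[CH2:8])=[CH:5]\COC/[CH:1]=[CH:9]/C(F)(F)F>>C[C:6]1=[CH:7][CH2:8][C@@H:9](C(F)(F)F)[C@@H:1]2COC[C@H:5]12`. As drawn, from left to right, this step is an intramolecular Diels-Alder reaction. C6 carries a methyl group and the vinyl unit made of C7 and C8, and it is double-bonded to C5. C5 carries one hydrogen and the link to the other half of the molecule. That link runs methylene, ether oxygen, methylene and ends on C1. C1 carries one hydrogen and is double-bonded to C9, and C9 carries one hydrogen and the trifluoromethyl group. C8 is a terminal methylene carbon with two hydrogens on it. Across the double bond between C5 and C6, the methyl group and the link stand on the same side; across the one between C1 and C9, the link and the trifluoromethyl group stand on opposite sides. The four carbons C5, C6, C7 and C8 make up the diene, and C1 and C9 make up the alkene that meets it, both in one molecule. Two bonds form: C8-C9 is a new bond, joining the methylene end of the diene to the carbon with the trifluoromethyl group, and C5-C1 is a new bond, joining the two carbons that hold the link. C8-C7, C6-C5 and C9-C1 each drop to a single bond, and C7-C6 rises to a double bond. The product has a new six-membered carbocycle made of C5, C6, C7, C8, C9 and C1, with its one double bond between C6 and C7 and the methyl group on C6. The link and the new C5-C1 bond close a second ring of five atoms, with the oxygen in it. C8 is now a ring methylene, C9 bears a hydrogen and the trifluoromethyl group, and C1 and C5 each bear a hydrogen and a methylene of the link. In this class one molecule passes through the saddle point; level, geometries and harmonic frequencies: B3LYP-D3(BJ)/def2-SVP, gas phase; both barriers count from the reactant at its lowest located minimum. Vibrations keep half a quantum each even at absolute zero: the zero-point energy; its change on the way to the saddle point goes into the barrier. 20.2 kcal/mol in electronic energy, 20.3 kcal/mol with zero-point energy: a correction of +0.1 kcal/mol. 338 reactions of the class are counted: their median correction is +0.8 kcal/mol, and four of five run from +0.4 kcal/mol to +1.1 kcal/mol. What to try on a further reaction of the class: add 0.8 kcal/mol, allow a margin of 0.4 kcal/mol; at least four cases in five stayed inside that. Here: 21.0 kcal/mol by the sum, 20.3 kcal/mol by the calculation: 0.7 kcal/mol apart, outside the margin.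

How often such an estimate holds was counted on some computed cases of the class; for further cases it may hold less often.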